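Which bonds break, and which change their order, in the step `COC(=O)[C@@:8]12[C@H]([Se]C)C[C@@H:2]([CH:9]=[N:6]1)[N:1]=[N:3]2>>COC(=O)[C:8]1=[N:6][CH:9]=[CH:2]C[C@H]1[Se]C.[N:1]#[N:3]`?

C8 carries the ester group and is bonded to N3, to N6 and to the ring carbon that bears the methylselenyl group. C2 carries one hydrogen and is bonded to N1, to C9 and to the ring methylene. The step drawn here, read from left to right, is a retro-Diels-Alder loss of dinitrogen from the bicyclic adduct of an azine and an alkene.

The reactant `COC(=O)[C@:8]12[N:6]=[CH:9][C@H:2](C[C@H]1[Se]C)[N:1]=[N:3]2` is a bicycle with C8 and C2 as bridgeheads, joined by three bridges of two atoms each: the azo unit of N3 and N1, the imine unit of N6 and C9, and the selenium-bearing carbon with the methylene.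

The product side holds two molecules. `[N:1]#[N:3]` is dinitrogen, made of N1 and N3. `COC(=O)[C:8]1=[N:6][CH:9]=[CH:2]C[C@H]1[Se]C` is a monocycle of six ring atoms, with N6 as its only nitrogen.

C8-N3 breaks and N1-C2 breaks, and no two atoms that are apart in the reactant become bonded. N3-N1 rises to a triple bond, C8-N6 rises to a double bond, C2-C9 rises to a double bond, and C9-N6 drops to a single bond. The two new ring double bonds are separated by C9-N6. C8 and C2 are stereocentres in the reactant and are none in the product.

By reaction energy is meant the difference between the separate, relaxed molecules of the two sides; all energies are electronic energies in the gas phase; both levels are run on one set of geometries, from B3LYP-D3(BJ)/def2-SVP. At B3LYP/def2-SVP this step's reaction energy is -43.9 kcal/mol; at B3LYP-D3(BJ)/def2-SVP it is -37.6 kcal/mol: a shift of +6.3 kcal/mol. For this class (538 counted steps), the same change of level shifts the reaction energy by +5.4 kcal/mol in the median, by +4.8 kcal/mol to +5.9 kcal/mol in eight of ten; this step, one of those counted, lies over that span. On a further step of the class, add 5.4 kcal/mol to the value at B3LYP/def2-SVP, and the result estimates that step's reaction energy at B3LYP-D3(BJ)/def2-SVP, with a margin of 0.6 kcal/mol (how far that span reaches from its median); the margin tells how well the one level can stand in for the other in this class, not how accurate either is. Worked on this step, -43.9 kcal/mol plus 5.4 kcal/mol makes -38.5 kcal/mol, where B3LYP-D3(BJ)/def2-SVP gives -37.6 kcal/mol; the two values lie 0.9 kcal/mol apart, outside the margin.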